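`C[CH:2]([C:7](=O)O)[NH:5][NH2:3]`

Three groups and one hydrogen sit on C2 of this small acid: a methyl group, the carboxyl carbon C7, and the nitrogen N5 of a hydrazine chain. With its atoms labelled, the reaction is `C[CH:2]([C:7](=O)O)[NH:5][NH2:3]>>[H]/[N:3]=[NH+:5]/[CH-:2]C.O=[CH:7]O`. In this step, as in every member of its class, a carbon-hydrogen bond forms, a carbon-carbon bond breaks, a hydrogen-nitrogen bond breaks and a nitrogen-nitrogen single bond becomes a double bond; the members are steps that start from one molecule, all from a public data set and recomputed here. In the steps of one class the same bonds change and the same ones share an atom; the members have at most 10 non-hydrogen atoms.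

The reactant is a carboxylic acid that carries the hydrazine chain on the carbon next to its carboxyl group. N5 is the inner nitrogen: it bears one hydrogen and links C2 to N3. N3 is the outer end of the chain and bears two hydrogens, one of them H3. C7 bears a carbonyl oxygen and a hydroxyl group. The C2-C7 bond breaks, which parts the carboxyl group from C2. In the same step the N3-H3 bond breaks and the C7-H3 bond forms, taking H3 from the outer nitrogen to the carboxyl carbon. One molecule becomes two. One product is formic acid, in which C7 now bears the former H3 where C2 used to be. The other is a chain of two carbons and two nitrogens. In it C2 has a formal negative charge and bears one hydrogen besides the methyl group, N5 has a formal positive charge and a double bond to N3, and N3 has one hydrogen left.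

The two barriers are taken from the minimum at the reactant end of the path; one level serves throughout, B3LYP-D3(BJ)/def2-SVP, for geometries and harmonic frequencies too; free energies are for an ideal gas at 1 atm, 298.15 K; in this class one molecule passes through the saddle point. From electronic to Gibbs free energy a barrier adds three changes: zero-point energy, thermal enthalpy, and entropy times minus the temperature. -4.7 kcal/mol: that is the correction of this step, whose barrier is 55.4 kcal/mol in electronic energy and 50.7 kcal/mol in free energy. Four in five of 51 counted steps of the class show a correction from -6.5 kcal/mol to -4.6 kcal/mol, median -5.5 kcal/mol; this step's correction lies inside that range. The rule to carry over: electronic barrier less 5.5 kcal/mol gives the barrier in free energy, within 1.0 kcal/mol for at least four in five counted steps. On this step the rule predicts 49.9 kcal/mol, the calculation finds 50.7 kcal/mol, 0.8 kcal/mol away, inside the margin. B3LYP-D3(BJ)/def2-SVP puts this step's electronic barrier too low: on the same geometries ωB97M-V/def2-TZVP gives 62.7 kcal/mol.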